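`c1c(cccc1)CC[CH2:5][N:8]1[CH2:6][CH2:1][C@H:7]([c:9]2cc(ccc2)O)[C@H:3]([CH3:4])[CH2:2]1`

Look first at the groups around the ring: a hydroxyphenyl group joined to C7 through C9, a methyl C4 on C3, and a phenylpropyl chain joined to N8 through C5. A student asks: how much energy does this ring need to leave its chair? Here is the molecule: `c1c(cccc1)CC[CH2:5][N:8]1[CH2:6][CH2:1][C@H:7]([c:9]2cc(ccc2)O)[C@H:3]([CH3:4])[CH2:2]1`. The moving part is the ring itself, C3-C2-N8-C6-C1-C7, with N8 as its only heteroatom. The motion is a piperidine ring leaving its chair. In the chair, C4 on C3 is axial, C5 on N8 is equatorial and C9 on C7 is equatorial. The path starts from this chair, which need not be the lower one. A neural network potential named OrbMol v2 yielded the energies and geometries.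

The forecaster, given the drawing and no energies, took a plain cyclohexane ring as the baseline, with its barrier and its twist-boat, and adjusted for the substituents. The nitrogen was thought to soften the torsions around C2 and C6, as carbon-nitrogen torsions were taken to carry less eclipsing cost (probably a mistake for a tertiary amine, where they cost about as much as carbon-carbon ones or more) and the nitrogen can flatten a little, and this trimmed both values. The axial methyl C4 was judged to begin under strain from contacts with the axial hydrogens on C1 and, mistakenly, on the nitrogen side (where the methyl faces the lone pair of N8, not a hydrogen), and leaving the chair was taken to relieve part of it, helping the twist-boat more than the barrier, as full relief came only once the ring had twisted. Against this, C9 and C4 stayed neighbours, and eclipsing along the C3-C7 bond was thought to push methyl against aryl and add some cost near the barrier. The phenylpropyl chain was treated as a pseudo-equatorial spectator, and the hydroxyl as too remote to matter. The forecaster therefore settled on a barrier and a twist-boat each a little under the baseline.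

Then the calculation ran. A chair stands at the start and a twist-boat at the end. At the top of the barrier the ring's puckering amplitude comes to 0.59 Å; it is 0.58 Å in the chair and 0.74 Å in the twist-boat. In the chair the angle sum at N8 is about 335°, at the top of the barrier 343°, in the twist-boat about 340°. Barriers start from the starting form, in gas-phase electronic energy, unless noted. The ring crosses a barrier of 12.6 kcal/mol in electronic energy. The path was traced from a single initial conformer. The guess for the barrier in electronic energy, 9.8 kcal/mol, lay 2.8 kcal/mol too low. The potential approximates ωB97M-V/def2-TZVPD. Counted from the start, the final form is 9.2 kcal/mol higher in electronic energy. For the end minus the start in electronic energy the guess came to 4.6 kcal/mol, 4.6 kcal/mol too low. That leaves a barrier of 3.4 kcal/mol in electronic energy for the way back. The same step costs 12.7 kcal/mol as the free energy of activation at 298 K (low modes after Grimme). The free energy of the step at 298 K comes to 9.4 kcal/mol. The opposite chair lies beyond this step and was not calculated.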